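To make and break in `CCOC(=O)[C:6]([C:9](C)=[CH2:5])=[N+:4]=[N-:3]>>CCOC(=O)[C:6]1=[C:9](C)[CH2:5][N:3]=[N:4]1`: C5-N3 forms, nothing breaks as drawn, C9-C6 rises to a double bond, and C5-C9 and C6-N4 each drop to a single bond. The chain C5, C9, C6, N4, N3 closes on itself. The product `CCOC(=O)C1=C(C)CN=N1` holds a five-membered ring with its two nitrogens side by side.

What varies is the group on C6. Here it is ethoxycarbonyl. In the partner reaction `C[C:9](=[CH2:5])[C:6](C)=[N+:4]=[N-:3]>>C[C:9]1=[C:6](C)[N:4]=[N:3][CH2:5]1` it is methyl, and everything else stays as drawn, including the methyl group on C9. Where does that put the change? C6 is neither end of C5-N3. It is bonded to C9 and N4, and each of those is bonded to one end of C5-N3. C9-C6 is one of the bonds that changes, so the group stands on an atom of that bond.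

Open questions. How much does swapping methyl for ethoxycarbonyl do to the barrier? Where does each transition state stand on the path? What charge do the two ends of C5-N3 carry there? Where does each step end?

Convention, noted once: barriers are counted from the reactant at its lowest located minimum; unless something else is named they are given in electronic energy, in the gas phase, at ωB97M-V/def2-TZVP//B3LYP-D3(BJ)/def2-SVP. Now the barrier for the pair. In the calculation, going from the methyl member to the ethoxycarbonyl member raises the barrier in electronic energy above the reactant at its lowest located minimum at ωB97M-V/def2-TZVP//B3LYP-D3(BJ)/def2-SVP in the gas phase by 1.1 kcal/mol, from 26.0 kcal/mol to 27.1 kcal/mol.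

Then the saddle points themselves, the two members side by side. For what comes next, charges are IAO charges and bond orders are Wiberg bond orders in the IAO basis, at B3LYP-D3(BJ)/def2-SVP. Where on the path does each one stand? The transition state of the methyl member is early, while the transition state of the ethoxycarbonyl member is central.

C5-N3 is the one bond that forms as drawn. I take it end by end, carbon end and then nitrogen end. C5 is the methylene carbon in both members, two bonds from C6 through C9. What charge does it carry at the saddle point? The charge on C5 at the transition state of the methyl member, -0.35 e, and that at the transition state of the ethoxycarbonyl member, -0.34 e, are about the same. N3 is also two bonds from C6, through N4. And on N3? The charge on N3 at the transition state of the methyl member, -0.10 e, is more negative than that at the transition state of the ethoxycarbonyl member, -0.07 e.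

Both products have the ring closed and the group still on C6. For these closed rings, the calculation has it that the reaction energy in electronic energy between the separate, relaxed molecules of the two sides at ωB97M-V/def2-TZVP//B3LYP-D3(BJ)/def2-SVP in the gas phase for the ethoxycarbonyl member, -10.4 kcal/mol, is higher than that for the methyl member, -16.3 kcal/mol.

Back to the barriers, now with the method behind the geometries, where the barrier in electronic energy above the reactant at its lowest located minimum at B3LYP-D3(BJ)/def2-SVP in the gas phase for the methyl member, 25.7 kcal/mol, and that for the ethoxycarbonyl member, 26.7 kcal/mol, are about the same.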